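In the reactant an imine carbon and the carbonyl carbon of a primary amide are both attached to one alkene carbon, as the labelled reaction shows: `[H]/N=[C:9](\C)[C:3](=C)[C:4](N)=[O:7]>>[H]/N=[C:9](\C)[O:7][C:4](N)=[C:3]=C`. What changes in this step is this: a carbon-oxygen bond forms, a carbon-carbon bond breaks, a carbon-carbon single bond becomes a double bond and a carbon-oxygen double bond becomes a single bond; the class of this step holds steps that start from one molecule, taken from two public data sets and computed anew, that share one pattern of such changes with it. Of a structure only the changing bonds, and which of them have an atom in common, decide on membership; 10 non-hydrogen atoms is the largest member's size. C3 is that alkene carbon, bonded by single bonds to C9 and C4 and by a double bond to a methylene end. C9 bears a methyl group and a double bond to a nitrogen that carries one hydrogen. C4 bears an amino group and the double bond to O7. O7 and C9 are linked through C4 and C3, and these four atoms are the reacting atoms. At the saddle point they form a ring of four atoms. C9-O7 is the new bond, and C3-C9 breaks. C4-C3 rises to a double bond, and C4-O7 drops to a single bond. The product is an allene isomer of the reactant: C3 now has double bonds to C4 and to the methylene end and bears no other group, C4 bears the amino group and O7, and O7 joins C4 to C9, which bears O7 in the place of C3. Both barriers count from the minimum at the reactant end of the path, at B3LYP-D3(BJ)/def2-SVP, with geometries and harmonic frequencies of that level, as an ideal gas at 298.15 K and 1 atm; in this class one molecule passes through the saddle point. The Gibbs free energy of activation is the electronic barrier plus the changes in zero-point energy and thermal enthalpy, plus the entropy term, which is minus the temperature times the change in entropy. For this step the calculation gives 78.9 kcal/mol in electronic energy and 76.4 kcal/mol in free energy: its correction is -2.5 kcal/mol. Over 244 counted steps of the class: a median correction of -1.8 kcal/mol, -3.2 kcal/mol to -0.4 kcal/mol for four in five; this step's correction lies inside that range. Taking 1.8 kcal/mol off the electronic barrier of each of these steps gave the one in free energy to within 1.4 kcal/mol in at least four cases in five: the margin to keep. The rule's answer for this step is 77.1 kcal/mol, the calculated barrier 76.4 kcal/mol; they part by 0.7 kcal/mol: inside the margin.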